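The groups on and next to the reacting atoms can be read off the reaction as drawn: `O=c1o[cH:5][cH:3][cH:9][c:2]1F.OC[C:8]#[CH:1]>>O=C1O[C@H:5]2[CH:3]=[CH:9][C@:2]1(F)[C:8](CO)=[CH:1]2`. As drawn, from left to right, this step is a Diels-Alder reaction of a 2-pyrone with an alkyne. The pyrone is a six-membered ring of five carbons and one oxygen, and the ring oxygen is bonded to a carbonyl carbon. Fluorine sits on C2, which is bonded to that carbonyl carbon and to C9. C5 carries a hydrogen and is bonded to the ring oxygen and to C3. The alkyne is a three-carbon chain: C1 is its terminal carbon and carries a hydrogen, and C8 carries the hydroxymethyl group. Two bonds form: C2-C8 joins the fluorine-bearing carbon to the hydroxymethyl-bearing carbon, and C5-C1 joins the carbon next to the ring oxygen to the terminal alkyne carbon. C2-C9 and C3-C5 each drop to a single bond, C3-C9 rises to a double bond, and the triple bond C8-C1 becomes a double bond. In the product, C2 and C5 are bridgeheads joined by three two-atom bridges: C9 and C3, C8 and C1, and the carbonyl carbon and ring oxygen. A barrier is counted from the separated molecules; the geometries are those optimised in the gas phase, and a solvent model enters by single-point energies on them; all barriers rest on electronic energies from B3LYP-D3(BJ)/def2-SVP. This step's barrier is 14.9 kcal/mol in the gas phase and 15.6 kcal/mol in a conductor-like polarizable continuum model of toluene; that makes a shift of +0.7 kcal/mol. In the class as counted, 389 steps, the barrier shifts by a median of +0.7 kcal/mol, in eight of ten steps by +0.3 kcal/mol to +1.2 kcal/mol; this step belongs to those counted and lies within that span. With a further step of the class in view, the class's rule gives that step's barrier in the conductor-like model of toluene as the one in the gas phase plus 0.7 kcal/mol, in most cases within 0.5 kcal/mol, the span's greatest distance from the median; the margin is as wide as the shift scatters in the class and says nothing of a model's accuracy; more than half of the median shift is margin here (0.5 kcal/mol of 0.7 kcal/mol): the direction carries to a further step, the size much less so. For the step at hand, 14.9 kcal/mol plus 0.7 kcal/mol gives 15.6 kcal/mol, the very value computed in the conductor-like model of toluene, to the tenth; had nothing been added, 0.7 kcal/mol would lie between the two.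

How often such an estimate holds was counted on some computed cases of the class; for further cases it may hold less often.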